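In `O=[C:8]=[CH:6]F.CCO[CH:1]=[CH2:4]>>CCO[C@H:1]1[C@H:6](F)[C:8](=O)[CH2:4]1`, the bonds to be made are C6-C1 and C8-C4. C6-C8 and C4-C1 each drop to a single bond. As drawn, from left to right, this step is a [2+2] cycloaddition of a ketene with an alkene to a cyclobutanone.

What does the first molecule bring? The molecule `O=[C:8]=[CH:6]F` is fluoroketene. Its carbon C8 stands in two double bonds, one to the oxygen atom and one to C6, and carries no hydrogen. Its carbon C6 carries the fluorine atom and one hydrogen. Two of the four reacting atoms therefore sit in this molecule, as neighbours joined by the double bond C6-C8.

What does the second molecule bring? The molecule `[CH2:4]=[CH:1]OCC` is ethyl vinyl ether. Its carbon C1 carries the ethoxy group through the ether oxygen, along with one hydrogen. Its carbon C4 is the methylene end of the double bond and carries two hydrogens. The other two reacting atoms are these neighbours, joined by the double bond C4-C1.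

Which atom of one molecule is joined to which atom of the other? The labels pair them crosswise. C6, the carbon with the fluorine, is bonded to C1, the carbon with the ethoxy group. C8, the carbon with the oxygen, is bonded to C4, the methylene carbon. Every atom of both molecules stays in the one product, and no hydrogen changes its carbon.

What is new in the product? The product `CCO[C@@H:1]1[CH2:4][C:8](=O)[C@H:6]1F` has a four-membered ring of carbon atoms, which runs C1, C6, C8, C4 and back to C1. The carbon-oxygen double bond remains at C8, now a ring ketone carbon, and C4 is now a ring methylene. The fluorine and the ethoxy group stand on the adjacent ring carbons C6 and C1, which are the two stereocentres as drawn.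

In this class two molecules meet at the saddle point; level, geometries and harmonic frequencies: B3LYP-D3(BJ)/def2-SVP; ideal gases, 298.15 K, 1 atm each; barriers count from the separated molecules. Added here are the changes in zero-point energy and thermal enthalpy and the entropy term, which is minus the temperature times the change in entropy. The barrier goes from 2.5 kcal/mol in electronic energy to 15.9 kcal/mol in free energy: by +13.4 kcal/mol. Two molecules become one unit at the saddle point, so free motion turns into vibration: the entropy term alone comes to +12.4 kcal/mol. 86 reactions counted for the class: a median correction of +14.1 kcal/mol, four in five between +12.9 kcal/mol and +14.9 kcal/mol; here it lies inside that range. A margin of 1.2 kcal/mol around the electronic barrier plus 14.1 kcal/mol took in at least four in five of these reactions: keep it for a further reaction. For this reaction the sum is 16.6 kcal/mol, the computed barrier 15.9 kcal/mol: a gap of 0.7 kcal/mol, inside the margin.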